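`CC[N:2]=[N+:5]=[N-:3].CCO[C:7](C)=[CH2:4]>>CCO[C@@:7]1(C)[N:2](CC)[N:5]=[N:3][CH2:4]1`

`CC[N:2]=[N+:5]=[N-:3].C[C:7](C=O)=[CH2:4]>>CC[N:2]1[N:5]=[N:3][CH2:4][C@@:7]1(C)C=O`

One class holds both reactions shown: taken from left to right as drawn, either one is a 1,3-dipolar cycloaddition of an azide to an alkene.

One group is changed between the two structures: C7 of the alkene carries an ethoxy group in the ethoxy member and a formyl group in the formyl member. The left-hand side of each reaction holds two molecules. One is the same in both, ethyl azide, a chain of three nitrogens with the ethyl group on N2, N5 in the middle with a formal plus charge, and N3 at the end with a formal minus charge. The other is an alkene with a double bond C7-C4: C4 is a methylene end, and C7 bears a methyl group and the changed group. The right-hand side of each reaction holds one molecule, a five-membered ring of C7, N2, N5, N3 and C4, with no formal charges. The two reactions change the same bonds. N2-C7 and N3-C4 are new bonds. N2-N5 drops to a single bond, and C7-C4 drops to a single bond. No bond between two atoms is gone altogether. The ethoxy group is joined to C7 through its oxygen, the formyl group through its carbon. On both sides of each reaction the changed group stands directly on C7, an atom whose bonds change.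

Lower means more negative or less positive, and a lower member is named only where the two differ by more than 1.0 kcal/mol; the four reaction energies are computed at B3LYP-D3(BJ)/def2-SVP for the gas phase; both reaction energies are defined alike: the difference between the separate, relaxed molecules of the two sides, with the left-hand side subtracted; neither kind of energy has structures of its own: structures and harmonic frequencies are those of B3LYP-D3(BJ)/def2-SVP; free energy is meant at 298.15 K, with each molecule as an ideal gas at 1 atm; both reactions join two molecules into one; the entropy lost with the free motion of two molecules enters only the free energy, with a plus sign. The ethoxy member has a reaction energy of -27.7 kcal/mol in electronic energy, the formyl member one of -24.2 kcal/mol; the difference comes to 3.5 kcal/mol, and the lower value belongs to the ethoxy member. The ethoxy member's reaction energy in free energy amounts to -10.4 kcal/mol, the formyl member's to -6.5 kcal/mol; the difference comes to 3.9 kcal/mol, and the lower value belongs to the ethoxy member. Run the formyl member's reaction forwards and the ethoxy member's backwards, on paper: the energy of that exchange is the formyl member's reaction energy less the ethoxy member's. Between electronic energy and free energy the shifts in reaction energy are +17.3 kcal/mol for the ethoxy member, +17.7 kcal/mol for the formyl member: the difference goes from +3.5 kcal/mol to +3.9 kcal/mol, a change of 0.4 kcal/mol. For this class the count runs over 490 pairs, which draw on 505 reactions: the median sizes are 17.6 kcal/mol for the shift of a reaction energy and 0.4 kcal/mol for the change of a difference; in eight pairs out of ten the change stays at 0.7 kcal/mol or less; a lower member is named in electronic energy in 350 pairs; in free energy that member stays lower in 320, gives way in 1, and the call is too close in 29; this pair was itself counted. For a pair of the class that was not counted, the difference in electronic energy serves as the estimate in free energy, to within 0.7 kcal/mol eight times out of ten; of the 350 ranked pairs the ranking survives in 320; single reaction energies are shifted at least twice as much, 17.6 kcal/mol against 0.4 kcal/mol in the median; the accuracy of the harmonic treatment is not what these counts test. In this pair the difference changes by 0.4 kcal/mol, within the rule's 0.7 kcal/mol; in electronic energy as in free energy, the lower reaction energy belongs to the ethoxy member.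

How often such an estimate holds was counted on some computed cases of the class; for further cases it may hold less often.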